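The forecaster saw only the structures, the bonds that change, the level, the medium and what was asked. It saw no number of the calculation. What it saw was this step: `C=CC[N+:7](=[CH2:4])[O-:9].CN(C)C(=O)[CH:5]=[CH2:1]>>C=CC[N:7]1[CH2:4][CH2:1][C@H:5](C(=O)N(C)C)[O:9]1`.

The step drawn here, read from left to right, is a 1,3-dipolar cycloaddition of a nitrone to an alkene.

Partner A is `C=CC[N+:7](=[CH2:4])[O-:9]`, which bears C4, N7 and O9, and partner B is `[CH2:1]=[CH:5]C(=O)N(C)C`, which bears C1 and C5.

What do the drawings themselves settle? C4 and O9 are the two ends of partner A, with N7 between them. C1 and C5 are the carbons of the double bond of partner B, and C5 carries the dimethylcarbamoyl group. N7 also carries an allyl chain, which stays untouched in the drawing. Two new bonds form, C4-C1 and O9-C5. C4-N7 drops to a single bond and C1-C5 drops to a single bond. The product holds a ring of five atoms: N7, C4, C1, C5 and O9.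

How high should the barrier be? The forecaster reasoned that the amide would be a weak activator of the double bond. It assumed that joining two molecules would add an entropic cost to the free energy.

How long should the forming bonds be at the transition state? The forecaster expected good orbital overlap between C4 and the unsubstituted carbon C1. It expected O9-C5 at the substituted carbon C5 to stay the longer bond.

What should the transition state look like? The forecaster reasoned that both bonds would still be well stretched there and that the step would be only moderately exergonic. It concluded that the transition state should be central.

Now the calculation, beginning with geometry. The calculated transition state is exo, with the amide carbonyl group s-cis to the reacting C1-C5 double bond, and its reacting atoms form a ring of five atoms. The optimised structure has C4-C1 measuring 2.06 Å at the transition state, and the forecast of 2.20 Å for C4-C1 came out 0.14 Å too long, which counts as a hit. The path closes on C4-C1 measuring 1.54 Å at the product end of the path.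

The oxygen end of the new ring is the second length to settle. Here the saddle point has O9-C5 measuring 2.27 Å at the transition state. The forecast of 2.40 Å for O9-C5 came out 0.13 Å too long, which counts as a hit. The computed path closes on O9-C5 measuring 1.46 Å at the product end of the path.

How far have the bonds come? The answer needs bond orders, and the charges are IAO charges and the bond orders are of Wiberg's kind, in the IAO basis, at B3LYP-D3(BJ)/def2-SVP. The new bonds show a bond order of 0.46 for C4-C1 at the transition state and a bond order of 0.28 for O9-C5. Among the bonds already present, the structure shows a bond order of 1.33 for C4-N7, a bond order of 1.49 for C1-C5 and a bond order of 1.24 for N7-O9. C4-C1 stands at 45% of its change in bond order, and O9-C5 stands at 29% of its change in bond order. On average the two forming bonds stand at 37% of their change in bond order, and the calculation adds a synchronicity of 0.78 at the transition state. The blind forecast that the transition state would be central does not hold: this is an early transition state. Along the path the bonds change in one stage.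

What happens to the charges on the way there? For the oxygen of partner A, the calculation pairs O9 with a charge of -0.53 e at the reactant end of the path with O9 with a charge of -0.45 e at the transition state. Its carbon terminus has C4 with a charge of -0.25 e at the reactant end of the path and C4 with a charge of -0.18 e at the transition state. On partner B, the pairs are C1 with a charge of -0.25 e at the reactant end of the path with C1 with a charge of -0.28 e at the transition state, then C5 with a charge of -0.17 e at the reactant end of the path with C5 with a charge of -0.16 e at the transition state.

Which pair of frontier orbitals lies closer? Partner A has the HOMO of partner A at -6.1 eV at B3LYP-D3(BJ)/def2-SVP and the LUMO of partner A at -0.7 eV at B3LYP-D3(BJ)/def2-SVP. Partner B has the HOMO of partner B at -6.5 eV at B3LYP-D3(BJ)/def2-SVP and the LUMO of partner B at -1.1 eV at B3LYP-D3(BJ)/def2-SVP. The gap from the HOMO of partner A to the LUMO of partner B at B3LYP-D3(BJ)/def2-SVP, 5.0 eV, is smaller than the gap from the HOMO of partner B to the LUMO of partner A at B3LYP-D3(BJ)/def2-SVP, 5.9 eV.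

What does it cost to bring each partner into shape? Energies enter here, and what follows is free energy (harmonic, 1 M) at ωB97M-V/def2-TZVP on geometries from B3LYP-D3(BJ)/def2-SVP in the gas phase, with each barrier counted from the separated molecules, wherever nothing else is named. The electronic distortion energy of partner A at B3LYP-D3(BJ)/def2-SVP in the gas phase, 13.8 kcal/mol, is larger than that of partner B, 7.5 kcal/mol. Once distorted, the partners meet with an electronic interaction energy of -22.3 kcal/mol between the two distorted partners at the transition state at B3LYP-D3(BJ)/def2-SVP in the gas phase.

What does the whole step release? Across it, the calculation finds a -20.5 kcal/mol reaction energy at ωB97M-V/def2-TZVP//B3LYP-D3(BJ)/def2-SVP in the gas phase, in free energy (harmonic, 1 M), between the separate, relaxed molecules of the two sides.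

That leaves the height of the barrier. In the calculation, the step has an 18.2 kcal/mol barrier at ωB97M-V/def2-TZVP//B3LYP-D3(BJ)/def2-SVP in the gas phase, in free energy (harmonic, 1 M), above the separated molecules. The blind forecast of 24.0 kcal/mol for the barrier in free energy (harmonic, 1 M) above the separated molecules at ωB97M-V/def2-TZVP//B3LYP-D3(BJ)/def2-SVP in the gas phase came out 5.8 kcal/mol too high.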